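Start with the ring of atoms where the bonds change: in `C/[N:8]=[N+:6](\C)[N-:1]C.FC(F)(F)[C:3]#[CH:9]>>C[N:8]1[N:6](C)[N:1](C)[C:3](C(F)(F)F)=[CH:9]1`, N8, N6, N1, C3 and C9 are the reacting atoms, and at the saddle point they form a ring of five atoms. As drawn, from left to right, this step is a 1,3-dipolar cycloaddition of an azimine to an alkyne. Reading the drawing: N8 carries a methyl group and a double bond to N6, N6 carries a methyl group and the plus charge, and N1 carries a methyl group and the minus charge. On the alkyne, C3 bears the trifluoromethyl group and C9 bears a hydrogen. Two bonds form, N8-C9 and N1-C3. N8-N6 drops to a single bond, and C9-C3, triple as drawn, is double in the product.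

The saddle point and the minima on both sides were optimised at B3LYP-D3(BJ)/def2-SVP, and every other level below is a single point on those structures. Questions for later me: how high is the barrier at that level, what does the reaction energy come to, and how far do these numbers differ from level to level?

What follows is electronic energy at B3LYP-D3(BJ)/def2-SVP in the gas phase wherever nothing else is named, with each barrier counted from the separated molecules. For the passage through the saddle point, the calculation gives a 14.3 kcal/mol barrier in electronic energy above the separated molecules at B3LYP-D3(BJ)/def2-SVP in the gas phase. The step as a whole comes with a reaction energy in electronic energy between the separate, relaxed molecules of the two sides at B3LYP-D3(BJ)/def2-SVP in the gas phase that comes to -61.2 kcal/mol.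

Now the single points, one functional after another, and one basis set after another where a functional appears twice. The opening single point brings a 21.2 kcal/mol barrier in electronic energy above the separated molecules at B3LYP/6-31G(d)//B3LYP-D3(BJ)/def2-SVP in the gas phase. For the whole step, the entry is a reaction energy in electronic energy between the separate, relaxed molecules of the two sides at B3LYP/6-31G(d)//B3LYP-D3(BJ)/def2-SVP in the gas phase that comes to -53.1 kcal/mol. Shift to note down: in electronic energy in the gas phase, the change from B3LYP-D3(BJ)/def2-SVP to B3LYP/6-31G(d)//B3LYP-D3(BJ)/def2-SVP raises the barrier, counted from the separated molecules, by 7.0 kcal/mol.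

The next two levels differ from each other in basis set only. Taking the first of them, the saddle point stands at a 16.8 kcal/mol barrier in electronic energy above the separated molecules at M06-2X/6-311+G(d,p)//B3LYP-D3(BJ)/def2-SVP in the gas phase, and the step has a reaction energy in electronic energy between the separate, relaxed molecules of the two sides at M06-2X/6-311+G(d,p)//B3LYP-D3(BJ)/def2-SVP in the gas phase that comes to -60.8 kcal/mol. In electronic energy in the gas phase, the change from B3LYP-D3(BJ)/def2-SVP to M06-2X/6-311+G(d,p)//B3LYP-D3(BJ)/def2-SVP raises the barrier, counted from the separated molecules, by 2.5 kcal/mol.

What do the numbers come to with the other basis set? The calculation has a 19.1 kcal/mol barrier in electronic energy above the separated molecules at M06-2X/def2-TZVP//B3LYP-D3(BJ)/def2-SVP in the gas phase, alongside a reaction energy in electronic energy between the separate, relaxed molecules of the two sides at M06-2X/def2-TZVP//B3LYP-D3(BJ)/def2-SVP in the gas phase that comes to -58.0 kcal/mol. In electronic energy in the gas phase, the change from B3LYP-D3(BJ)/def2-SVP to M06-2X/def2-TZVP//B3LYP-D3(BJ)/def2-SVP raises the barrier, counted from the separated molecules, by 4.8 kcal/mol.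

One level remains on my list. Its single point yields a 17.4 kcal/mol barrier in electronic energy above the separated molecules at ωB97X-D/def2-SVP//B3LYP-D3(BJ)/def2-SVP in the gas phase, next to a reaction energy in electronic energy between the separate, relaxed molecules of the two sides at ωB97X-D/def2-SVP//B3LYP-D3(BJ)/def2-SVP in the gas phase that comes to -67.5 kcal/mol. In electronic energy in the gas phase, the change from B3LYP-D3(BJ)/def2-SVP to ωB97X-D/def2-SVP//B3LYP-D3(BJ)/def2-SVP raises the barrier, counted from the separated molecules, by 3.2 kcal/mol.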